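In `O=c1[cH:2][c:7](C(F)(F)F)[cH:8][cH:9]o1` the ring carbon C2 carries a hydrogen and stands between the ring carbonyl group and C7, and C7 bears the trifluoromethyl group. C9 carries a hydrogen and is bonded to the ring oxygen. C8 lies between C7 and C9. In `[CH:5]#[C:3]C(C)=O` the triple bond runs from C3, which bears the acetyl group, to C5, which carries a hydrogen. The whole step reads `O=c1o[cH:9][cH:8][c:7](C(F)(F)F)[cH:2]1.CC(=O)[C:3]#[CH:5]>>CC(=O)[C:3]1=[CH:5][C@@H:2]2C(=O)O[C@H:9]1[CH:8]=[C:7]2C(F)(F)F`.

Which bonds change? C2-C5 and C9-C3 are the two new bonds. C5-C3 drops to a double bond, C7-C8 rises to a double bond, and C2-C7 and C8-C9 drop to single bonds. The ring carbonyl group and the ring oxygen remain in the product as a bridge between C2 and C9.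

How high is the barrier to this step? The saddle point and the minima on both sides were optimised at B3LYP-D3(BJ)/def2-SVP, and each other level is a single point on those geometries. The level is B3LYP-D3(BJ)/def2-SVP in the gas phase and the energies are given in electronic energy, unless something else is named; a barrier is counted from the separated molecules. For the step, the calculation gives a barrier in electronic energy above the separated molecules at B3LYP-D3(BJ)/def2-SVP in the gas phase that comes to 13.8 kcal/mol. And what separates the two sides? Here the answer is a reaction energy of -45.3 kcal/mol in electronic energy between the separate, relaxed molecules of the two sides at B3LYP-D3(BJ)/def2-SVP in the gas phase.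

What do the other levels give for this saddle point? Start with B3LYP/6-31G(d), which yields a barrier in electronic energy above the separated molecules at B3LYP/6-31G(d)//B3LYP-D3(BJ)/def2-SVP in the gas phase that comes to 22.4 kcal/mol. The two sides stand at a reaction energy of -37.3 kcal/mol in electronic energy between the separate, relaxed molecules of the two sides at B3LYP/6-31G(d)//B3LYP-D3(BJ)/def2-SVP in the gas phase. In electronic energy in the gas phase, the change from B3LYP-D3(BJ)/def2-SVP to B3LYP/6-31G(d)//B3LYP-D3(BJ)/def2-SVP raises the barrier, counted from the separated molecules, by 8.6 kcal/mol.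

What of PBE0-D3(BJ)/def2-TZVP? On those geometries the calculation yields a barrier in electronic energy above the separated molecules at PBE0-D3(BJ)/def2-TZVP//B3LYP-D3(BJ)/def2-SVP in the gas phase that comes to 13.6 kcal/mol. For the two sides there is a reaction energy of -49.7 kcal/mol in electronic energy between the separate, relaxed molecules of the two sides at PBE0-D3(BJ)/def2-TZVP//B3LYP-D3(BJ)/def2-SVP in the gas phase. In electronic energy in the gas phase, the change from B3LYP-D3(BJ)/def2-SVP to PBE0-D3(BJ)/def2-TZVP//B3LYP-D3(BJ)/def2-SVP moves the barrier, counted from the separated molecules, by 0.3 kcal/mol, which counts as about the same.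

Two levels remain. What of ωB97X-D/6-311+G(d,p)? On the same geometries the step comes out with a barrier in electronic energy above the separated molecules at ωB97X-D/6-311+G(d,p)//B3LYP-D3(BJ)/def2-SVP in the gas phase that comes to 19.1 kcal/mol. The two sides are separated by a reaction energy of -46.5 kcal/mol in electronic energy between the separate, relaxed molecules of the two sides at ωB97X-D/6-311+G(d,p)//B3LYP-D3(BJ)/def2-SVP in the gas phase. In electronic energy in the gas phase, the change from B3LYP-D3(BJ)/def2-SVP to ωB97X-D/6-311+G(d,p)//B3LYP-D3(BJ)/def2-SVP raises the barrier, counted from the separated molecules, by 5.3 kcal/mol.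

And ωB97M-V/def2-TZVP, on the same geometries? The calculation arrives at a barrier in electronic energy above the separated molecules at ωB97M-V/def2-TZVP//B3LYP-D3(BJ)/def2-SVP in the gas phase that comes to 18.5 kcal/mol. Between the two sides stands a reaction energy of -46.4 kcal/mol in electronic energy between the separate, relaxed molecules of the two sides at ωB97M-V/def2-TZVP//B3LYP-D3(BJ)/def2-SVP in the gas phase. In electronic energy in the gas phase, the change from B3LYP-D3(BJ)/def2-SVP to ωB97M-V/def2-TZVP//B3LYP-D3(BJ)/def2-SVP raises the barrier, counted from the separated molecules, by 4.6 kcal/mol.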